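Bonds to make and break in `CC(C)C[SiH2:6][C:8](C)=[O:9]>>CC(C)C[SiH2:6][O:9][C:8]C`: Si6-O9 forms and Si6-C8 breaks. As drawn, from left to right, this step is a 1,2-shift of silicon from carbon to oxygen in an acylsilane. In the reactant, C8 is a carbonyl carbon with three partners: a methyl group, O9 through a double bond, and Si6. Si6 carries two hydrogens and an isobutyl group, bonded through that group's methylene carbon. O9 has C8 as its only partner. In the product, O9 bridges C8 and Si6, and C8-O9 drops to a single bond. C8 ends up with two neighbours, O9 and the methyl group, and carries no hydrogen: as drawn it is a carbene carbon. Neither species carries a formal charge. Barriers are heights above the reactant at its lowest located minimum; the geometries are those optimised in the gas phase, and a solvent model enters by single-point energies on them; the level is B3LYP-D3(BJ)/def2-SVP throughout, and the kind of energy is electronic. From the gas phase to a conductor-like polarizable continuum model of acetonitrile this step's barrier goes from 37.1 kcal/mol to 37.9 kcal/mol: a change of +0.8 kcal/mol. Among the steps counted for the class, 105 in all, eight of ten shifts lie from +0.2 kcal/mol to +1.7 kcal/mol, around a median of +1.0 kcal/mol; this step is one of the counted; it lies within that span. If a further step of this class is in question, the estimate of the barrier in the conductor-like model of acetonitrile is the value in the gas phase plus 1.0 kcal/mol, in most cases within 0.8 kcal/mol, the span's greatest distance from the median; the margin is on the shift alone, not on how true the continuum model is; the margin of this class is larger than half of its median shift (0.8 kcal/mol against 1.0 kcal/mol): in eight of ten counted steps the barrier shifts the same way, by +0.2 kcal/mol at one end and +1.7 kcal/mol at the other. Carried out on this step, the rule gives 37.1 kcal/mol plus 1.0 kcal/mol, that is 38.1 kcal/mol, and the calculation in the conductor-like model of acetonitrile has 37.9 kcal/mol, a distance of 0.2 kcal/mol, inside the margin; with nothing added the gap would be 0.8 kcal/mol.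

How often such an estimate holds was counted on some computed cases of the class; for further cases it may hold less often.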